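`N#CC[N:5]=[N+:6]=[N-:9].COC[C:2]#[C:7]C`

The azide `N#CC[N:5]=[N+:6]=[N-:9]` is the same in every member of this series. Its substituted nitrogen, N5, carries a methylene chain that ends in a cyano group. N6 stands in the middle of the azide and N9 at its free end. The other partner is an alkyne with a methyl group on C7 and a varied group on C2: `CC#CCOC` in the methoxymethyl member, `CC#CCC` in the ethyl member, `CC#CC#N` in the cyano member and `CC#CSC` in the methylthio member.

All four members share one reaction, drawn here for the methoxymethyl member as `N#CC[N:5]=[N+:6]=[N-:9].COC[C:2]#[C:7]C>>COC[c:2]1[n:5](CC#N)[n:6][n:9][c:7]1C`. Two bonds form, N5-C2 and N9-C7, and no bond breaks. The product holds a five-membered ring of three nitrogens and two carbons. In every member the labels join the same ends: the varied group on C2 comes to stand beside N5 with its chain, and the methyl group on C7 comes to stand beside the free nitrogen N9.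

What differs, then, lies directly on one of the two reacting carbons, and the members can be sorted by the atom that the group attaches to C2. In the methoxymethyl and ethyl members that atom is a methylene carbon. The methoxymethyl group continues from it to an oxygen and the ethyl group to a methyl. In these two members both ends of the triple bond carry a carbon with hydrogens on it, a methylene on C2 and a methyl on C7. In the cyano member the attached atom is a carbon with a triple bond to nitrogen and no hydrogens. In the methylthio member the attached atom is sulfur, which carries a methyl in its turn. The drawn structures therefore give three kinds of attachment at C2, and the far side of the reaction, C7 and N9, is the same throughout.

Three things stay open. How high is the barrier for each group on C2? Does the reaction energy change from member to member along with it? And does the bond at the varied group, N5-C2, stand at the same stage as N9-C7 at the transition state?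

Take the height of the climb. Unless something else is named, an energy here is an electronic energy at ωB97M-V/def2-TZVP on geometries from B3LYP-D3(BJ)/def2-SVP in the gas phase, and a barrier is counted from the complex of the two partners. In the calculation, for the two members whose groups reach C2 through a methylene carbon, the barrier in electronic energy above the complex of the two partners at ωB97M-V/def2-TZVP//B3LYP-D3(BJ)/def2-SVP in the gas phase for the ethyl member, 23.2 kcal/mol, is lower than that for the methoxymethyl member, 24.9 kcal/mol. In the same calculation, for the two remaining members, whose groups reach C2 through a triple-bonded carbon and through sulfur, the barrier in electronic energy above the complex of the two partners at ωB97M-V/def2-TZVP//B3LYP-D3(BJ)/def2-SVP in the gas phase for the cyano member, 24.1 kcal/mol, and that for the methylthio member, 24.9 kcal/mol, are about the same. Over the four groups the calculation finds a range of 1.7 kcal/mol between the lowest and the highest value of the barrier in electronic energy above the complex of the two partners at ωB97M-V/def2-TZVP//B3LYP-D3(BJ)/def2-SVP in the gas phase in the series.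

What about the other end of the path, where the ring is closed? The four products differ only in the group beside N5, and the calculation places them in rising order of the reaction energy in electronic energy between the minima at the two ends of the path at ωB97M-V/def2-TZVP//B3LYP-D3(BJ)/def2-SVP in the gas phase: the methylthio member, -68.7 kcal/mol, and the ethyl member, -68.6 kcal/mol, about the same; the methoxymethyl member, -67.3 kcal/mol; the cyano member, -64.1 kcal/mol.

Where on the path does the transition state stand, near its start or near its end? The answer needs a measure of how far the forming bonds have come. The bond orders are of Wiberg's kind, in the IAO basis, at B3LYP-D3(BJ)/def2-SVP. The transition state is early in all four members. On average the two forming bonds stand at 21% of their change in bond order at the transition state of the methoxymethyl member, and on average the two forming bonds stand at 21% of their change in bond order at the transition state of the ethyl member. On average the two forming bonds stand at 23% of their change in bond order at the transition state of the cyano member, while on average the two forming bonds stand at 22% of their change in bond order at the transition state of the methylthio member.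

Now the two distances themselves, N5-C2 at the varied group and N9-C7 at the carbon with the methyl group. Does one of them stand apart from the other, and does the stage of the two bonds go with it? With the methoxymethyl group on C2, N5-C2 at the transition state of the methoxymethyl member, 2.21 Å, and N9-C7, 2.20 Å, are about the same, and N9-C7 and N5-C2 are about equally far along at the transition state of the methoxymethyl member. With the ethyl group on C2, N5-C2 at the transition state of the ethyl member, 2.26 Å, is longer than N9-C7, 2.16 Å, and at the transition state of the ethyl member, N9-C7 and N5-C2 are about equally far along. Turning to the cyano group, N5-C2 at the transition state of the cyano member, 2.20 Å, is longer than N9-C7, 2.12 Å, and at the transition state of the cyano member, N9-C7 and N5-C2 are about equally far along. For the methylthio group on C2, N5-C2 at the transition state of the methylthio member, 2.23 Å, is longer than N9-C7, 2.15 Å, and at the transition state of the methylthio member, N9-C7 and N5-C2 are about equally far along.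

How evenly do the two forming bonds change in each member? One number per member answers this question. For the two groups attached through a methylene carbon, the calculation has a synchronicity of 0.98 at the transition state of the methoxymethyl member and a synchronicity of 0.93 at the transition state of the ethyl member. The optimised structures of the remaining two give a synchronicity of 0.94 at the transition state of the cyano member and a synchronicity of 0.97 at the transition state of the methylthio member.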